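`CC[C@@H]1[C@@H](C(=O)OC)[C@:4]2(C)[N:5]=[N:3][C@H:9]1[N:8]=[N:1]2>>CC[C@@H]1[C@@H](C(=O)OC)[C:4](C)=[N:5][N:3]=[CH:9]1.[N:8]#[N:1]`

`COC(=O)[C@H]1[C@H]([N+](=O)[O-])[C@@H:9]2[N:3]=[N:5][C@@:4]1(C)[N:1]=[N:8]2>>COC(=O)[C@H]1[C@H]([N+](=O)[O-])[CH:9]=[N:3][N:5]=[C:4]1C.[N:8]#[N:1]`

As drawn, from left to right, either reaction is a retro-Diels-Alder loss of dinitrogen from the bridged adduct of an azine and an alkene or allene.

What stays the same in the ethyl member and the nitro member is the cage and the way it comes apart. Each starting material is a bicyclic compound with two bridgehead carbons, C4 and C9, joined by three bridges of two atoms each. One bridge is the nitrogen pair N1 and N8, joined by a double bond. The second is the nitrogen pair N3 and N5, also joined by a double bond. The third is a pair of saturated carbons. C4 carries a methyl group and C9 carries a hydrogen. On the carbon bridge, the carbon attached to C4 carries a methyl ester group.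

Two bonds break, C4-N1 and N8-C9, and no bond forms between atoms that were apart. N1 and N8 leave as dinitrogen, joined by a triple bond. C4-N5 rises to a double bond, C9-N3 rises to a double bond, and N3-N5 drops to a single bond.

The one group that changes sits on the other carbon of the carbon bridge, the one attached to C9: the ethyl member has an ethyl group there, and the nitro member has a nitro group. That carbon keeps all its bonds in the reaction and stands next to C9, an atom that loses a bond. Each reaction gives dinitrogen and a six-membered ring holding two adjacent nitrogens, with the ester group and the changed group still in place on its two saturated carbons.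

Gaps of 1.0 kcal/mol or less are left uncalled; the zero of both barriers is the reactant at its lowest located minimum; all barriers here are electronic energies in the gas phase; one set of geometries, from B3LYP-D3(BJ)/def2-SVP, serves both levels.

The ethyl member's barrier stands at 9.2 kcal/mol and the nitro member's at 8.1 kcal/mol at B3LYP/def2-SVP; the gap is 1.1 kcal/mol, and the lower barrier is the nitro member's.

For the ethyl member the barrier at B3LYP-D3(BJ)/def2-SVP is 9.4 kcal/mol, for the nitro member it is 8.4 kcal/mol: the two lie 1.0 kcal/mol apart, too close to call.

The barriers move by +0.2 kcal/mol for the ethyl member and by +0.3 kcal/mol for the nitro member between B3LYP/def2-SVP and B3LYP-D3(BJ)/def2-SVP; with its sign, as the nitro member's barrier less the ethyl member's, the gap reads -1.1 kcal/mol and then -1.0 kcal/mol: a move of 0.1 kcal/mol.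

With 416 pairs of 385 reactions of this class counted, the sizes of the moves have these medians: 0.3 kcal/mol for a barrier, 0.1 kcal/mol for a gap; for eight of ten gaps the move is 0.3 kcal/mol or less; the order that is called at B3LYP/def2-SVP, in 70 pairs, stands at B3LYP-D3(BJ)/def2-SVP in 51, is turned round in none and is too close to call in 19; this pair is among those counted.

Where a further pair of the class comes in, what the gap is at B3LYP/def2-SVP serves as the estimate at B3LYP-D3(BJ)/def2-SVP, and eight of ten stay within 0.3 kcal/mol of that; against a gap's 0.1 kcal/mol, a barrier's own median move is 0.3 kcal/mol: twice as much or more; how true either level is lies outside these numbers.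

For this pair the gap's move is 0.1 kcal/mol: within the 0.3 kcal/mol that covers eight cases of ten; the order of the two is called at B3LYP/def2-SVP and too close to call at B3LYP-D3(BJ)/def2-SVP.

How often such an estimate holds was counted on some computed cases of the class; for further cases it may hold less often.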